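The forecaster thought of a four-carbon unit facing a triple bond. I put the drawing down now: `CO[C:9](=[CH2:4])/[CH:5]=[CH:7]/C.CCOC(=O)[C:8]#[CH:3]>>CCOC(=O)[C:8]1=[CH:3][CH2:4][C:9](OC)=[CH:5][C@H:7]1C`.

As drawn, from left to right, this step is a Diels-Alder reaction with an alkyne as the dienophile.

Turning an acyl group about its bond to the alkyne carbon can give more than one saddle point, and only one of them is given here, so its barrier is not shown to be the lowest; in a check of twelve reactions of ester and ketone alkynes (b3lyp-d3bj with def2-svp, three starts each, one group turned) two or three were found, the next about as high as the lowest on ten.

I name the players. Partner A is `[CH2:4]=[C:9](/[CH:5]=[CH:7]/C)OC`, which bears C4, C5, C7 and C9, and partner B is `[CH:3]#[C:8]C(=O)OCC`, which bears C3 and C8.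

Now I read the structures, one atom at a time. The methoxy group sits on C9. C4 is a methylene end. C5 carries one hydrogen. C7 carries a methyl group. On the other side, the ester group sits on C8, and C3 carries one hydrogen. Two bonds must form: C4-C3 and C7-C8. The product carries a six-membered ring of C3, C4, C9, C5, C7 and C8. C9-C5 rises to a double bond. C4-C9 drops to a single bond. C5-C7 drops to a single bond. C3-C8 is triple in partner B and double in the product. The methoxy group stays on C9, and the ester group stays on C8. C7 is a stereocentre in the product as drawn. That is all the drawing gives me.

I follow the forecaster now, and I add no guess of mine. The forecaster reasoned that the methoxy group on C9 would push density onto C4. It reasoned that the ester group on C8 would pull density away from C3. The forecaster concluded that C4 and C3 would be the best-matched ends. That match should shape the whole transition state. C4-C3 should be short at the saddle point, already on its way to a single bond. C7-C8 should stay long. C7 was thought to be the weaker end. Its methyl group should also hold that end away from C8. The forecaster argued that an alkyne still incompletely bent would keep the second distance long. The forecaster reasoned that the matched pair would ease the barrier. It reasoned that the distortion of an alkyne would add to that barrier. The forecaster judged that the transition state would be early because the weaker bond would still be largely unformed.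

I turn to the calculation. It locates a saddle point with a single imaginary frequency of 441i cm-1. The path has a single stage.

I go to the distances at that point. The optimised structure has C4-C3 measuring 1.99 Å at the transition state. The forecast of 2.08 Å for C4-C3 was 0.09 Å too long, which counts as a hit.

The second forming bond is my next stop. Here I read C7-C8 measuring 2.77 Å. The forecast of 2.48 Å for C7-C8 was 0.29 Å too short.

I want a yardstick for those two distances. The path supplies C4-C3 measuring 1.50 Å at the product end of the path and C7-C8 measuring 1.51 Å.

Next, the frontier orbitals. Partner A offers the HOMO of partner A at -5.9 eV at B3LYP-D3(BJ)/def2-SVP, and partner B offers the LUMO of partner B at -1.4 eV at B3LYP-D3(BJ)/def2-SVP. The gap from the HOMO of partner B to the LUMO of partner A at B3LYP-D3(BJ)/def2-SVP, 7.3 eV, is larger than the gap from the HOMO of partner A to the LUMO of partner B at B3LYP-D3(BJ)/def2-SVP, 4.5 eV.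

I need a gauge of charge and bonding now. Bond orders are Wiberg bond orders in the IAO basis and charges are IAO charges, at B3LYP-D3(BJ)/def2-SVP.

I ask where the charge goes. Partner A has given up 0.24 e of charge at the transition state, and partner B has taken up 0.24 e of charge at the transition state.

Now the bonding. The forming bonds appear as C4-C3 with a bond order of 0.47 at the transition state and C7-C8 with a bond order of 0.13. The old framework shows C9-C5 with a bond order of 1.23, C4-C9 with a bond order of 1.37 and C5-C7 with a bond order of 1.66. The alkyne carbons remain joined, with C3-C8 with a bond order of 2.40.

How far have the forming bonds come? C4-C3 has made 45% of its change in bond order, and C7-C8 has made 13% of its change in bond order. On average the two forming bonds stand at 29% of their change in bond order. The blind forecast that the transition state would be early holds: the transition state is early. C4-C3 is further along than C7-C8 at the transition state.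

I look back at the imaginary mode. Of the stretching of the two forming bonds in the imaginary mode, C4-C3 makes up 93%.

Energy is what remains. Unless something else is named, barriers are counted from the separated molecules and given in electronic energy with zero-point energy, in the gas phase, at ωB97M-V/def2-TZVP//B3LYP-D3(BJ)/def2-SVP. The two ends of the step come to a -63.8 kcal/mol reaction energy at ωB97M-V/def2-TZVP//B3LYP-D3(BJ)/def2-SVP in the gas phase, in electronic energy with zero-point energy, between the separate, relaxed molecules of the two sides.

One quantity is left, the climb itself. For it I have a 19.7 kcal/mol barrier at ωB97M-V/def2-TZVP//B3LYP-D3(BJ)/def2-SVP in the gas phase, in electronic energy with zero-point energy, above the separated molecules. The blind forecast of 17.0 kcal/mol for the barrier in electronic energy with zero-point energy above the separated molecules at ωB97M-V/def2-TZVP//B3LYP-D3(BJ)/def2-SVP in the gas phase was 2.7 kcal/mol too low.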